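`CC(C)(C)c1cs[c:3]([N:4]=[N+:8]=[N-:2])[n:9]1`

The one bond to be made is N9-N2, and nothing has to be broken outright, in the step `CC(C)(C)c1cs[c:3]([N:4]=[N+:8]=[N-:2])[n:9]1>>CC(C)(C)c1cs[c:3]2[n:4][n:8][n:2][n:9]12`. The step drawn here, read from left to right, is an azide-tetrazole ring closure. Read from the reactant, N9 is the ring nitrogen of the thiazole, and C3 is the ring carbon that lies between N9 and the sulfur atom. C3 carries the azide chain, which runs from N4 through N8 to the terminal nitrogen N2. The tert-butyl group is bonded to the other ring carbon next to N9, and it keeps that place in the product.

Closing N9-N2 turns the open chain into a ring of C3, N4, N8, N2 and N9. The product has two five-membered rings fused together, a thiazole and a tetrazole. C3 and N9 are the two atoms that the rings share, so C3-N9 belongs to both. N9 has two bonds to ring atoms in the reactant and three in the product. N4 stays bonded to C3 and to N8 at both ends of the step, and N8 stands between N4 and N2 at both ends, joined to neither C3 nor N9. The sulfur atom and the carbon next to it keep their drawn connections.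

Two conventions hold for all that comes now. Throughout, the charges are IAO charges and the bond orders are of Wiberg's kind, in the IAO basis. Likewise, energies are given in electronic energy at B3LYP-D3(BJ)/def2-SVP in the gas phase, unless something else is named, and a barrier is counted from the minimum at the reactant end of the path. Written with localised double bonds, the two ends also differ at C3: C3-N9 drops to a single bond and C3-N4 rises to a double bond.

The pair to watch along the path is N9 and N2. 1% into the stretch of the path in which the bonds change, the electronic energy at B3LYP-D3(BJ)/def2-SVP in the gas phase stands at 16.2 kcal/mol above the minimum at the reactant end of the path; N9-N2 is 2.44 Å long (bond order 0.10).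

Where does the transition state lie? The transition state comes at 48% of the stretch of the path in which the bonds change. How high does that saddle point stand? The calculation finds a barrier in electronic energy above the minimum at the reactant end of the path at B3LYP-D3(BJ)/def2-SVP in the gas phase that comes to 23.3 kcal/mol. Beside it stands a barrier in electronic energy above the minimum at the reactant end of the path at ωB97M-V/def2-TZVP//B3LYP-D3(BJ)/def2-SVP in the gas phase that comes to 21.5 kcal/mol. How far has the bond change come at the saddle point? Judged by how far the bond change has come at the transition state, 38% (under 40% early, over 60% late), the transition state is early; the per cent of the stretch says where it lies on the way, which is another measure. The path runs in one stage.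

The bond to look at is N9-N2. 49% into the stretch of the path in which the bonds change, the electronic energy at B3LYP-D3(BJ)/def2-SVP in the gas phase stands at 23.2 kcal/mol above the minimum at the reactant end of the path; N9-N2 is 1.95 Å long (bond order 0.49). The point at 49% of that stretch is not the path's end: its energy stands 19.1 kcal/mol above the minimum at the product end of the path. The step has a 4.1 kcal/mol reaction energy in electronic energy between the minima at the two ends of the path at B3LYP-D3(BJ)/def2-SVP in the gas phase. B3LYP-D3(BJ)/def2-SVP puts this step's reaction energy too high: on the same geometries ωB97M-V/def2-TZVP gives -2.2 kcal/mol. Whether the step is uphill or downhill therefore depends on the level.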